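`C[C@@H:4](C1CCC1)/[CH:5]=[CH:7]\[CH:9]=[CH2:8]`

Two bonds to one hydrogen carry this step: H4-C4 breaks and H4-C8 forms. The reactant `[CH2:8]=[CH:9]/[CH:7]=[CH:5]\[C@@H:4](C)C1CCC1` holds H4 on C4, the carbon that also bears a methyl group and the cyclobutyl ring. From C4 the chain runs through C5, C7 and C9 to the terminal methylene C8.

What happens to the carbon chain between the two ends? Read from the drawn structures, C4-C5 rises to a double bond and C5-C7 drops to a single bond. Likewise C7-C9 rises to a double bond and C9-C8 drops to a single bond. The product is `[CH3:8]/[CH:9]=[CH:7]\[CH:5]=[C:4](/C)C1CCC1`, and C8 has become a methyl group.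

How high is the saddle point, and what does that figure depend on? A convention comes before any figure: the level is ωB97M-V/def2-TZVP//B3LYP-D3(BJ)/def2-SVP in the gas phase and the energies are given in electronic energy, unless something else is named; a barrier is counted from the reactant at its lowest located minimum.

Under that convention the calculation gives a barrier in electronic energy above the reactant at its lowest located minimum at ωB97M-V/def2-TZVP//B3LYP-D3(BJ)/def2-SVP in the gas phase that comes to 40.2 kcal/mol.

What does the zero-point energy do to it? The result is a barrier in electronic energy with zero-point energy above the reactant at its lowest located minimum at ωB97M-V/def2-TZVP//B3LYP-D3(BJ)/def2-SVP in the gas phase that comes to 37.1 kcal/mol.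

And the thermal terms? The next kind of energy yields a barrier in enthalpy above the reactant at its lowest located minimum at ωB97M-V/def2-TZVP//B3LYP-D3(BJ)/def2-SVP in the gas phase that comes to 36.4 kcal/mol.

With the harmonic entropy included, the computed value is a barrier in free energy (harmonic, 1 atm) above the reactant at its lowest located minimum at ωB97M-V/def2-TZVP//B3LYP-D3(BJ)/def2-SVP in the gas phase that comes to 38.5 kcal/mol.

Does the standard state matter for a step with one molecule on each side? At the other standard state the same saddle point has a barrier in free energy (harmonic, 1 M) above the reactant at its lowest located minimum at ωB97M-V/def2-TZVP//B3LYP-D3(BJ)/def2-SVP in the gas phase that comes to 38.5 kcal/mol.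

How are the softest vibrations handled? In the treatment after Grimme, the entropy of each vibration is placed between that of a harmonic oscillator and that of a free rotor, moving toward the rotor as the vibration gets softer, while zero-point energy and enthalpy remain harmonic.

Which free energy remains once the soft vibrations are treated after Grimme? For this hydrogen shift the calculation finds a barrier in free energy (low modes after Grimme, 1 atm) above the reactant at its lowest located minimum at ωB97M-V/def2-TZVP//B3LYP-D3(BJ)/def2-SVP in the gas phase that comes to 38.1 kcal/mol.

What do other levels give on the same geometries? Side by side, on the geometries optimised at B3LYP-D3(BJ)/def2-SVP, the saddle point's and those of the minima on both sides, the barrier in electronic energy above the reactant at its lowest located minimum in the gas phase comes to 36.5 kcal/mol at B3LYP-D3(BJ)/def2-SVP, 39.7 kcal/mol at B3LYP/6-31G(d), 38.0 kcal/mol at B3LYP-D3(BJ)/def2-TZVP, 39.8 kcal/mol at M06-2X/def2-TZVP and 40.2 kcal/mol at ωB97M-V/def2-TZVP.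

Measured as shifts from the geometry's own level, set against B3LYP-D3(BJ)/def2-SVP, B3LYP-D3(BJ)/def2-TZVP//B3LYP-D3(BJ)/def2-SVP raises the barrier, counted from the reactant at its lowest located minimum, by 1.5 kcal/mol, both in electronic energy in the gas phase.

For the second functional, set against B3LYP-D3(BJ)/def2-SVP, M06-2X/def2-TZVP//B3LYP-D3(BJ)/def2-SVP raises the barrier, counted from the reactant at its lowest located minimum, by 3.3 kcal/mol, both in electronic energy in the gas phase.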